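`CN(C)C(=O)[C@@H:4](C)[CH2:1][N+:3](C)(C)[O-:7]`

C4 of the reactant carries a dimethylamide group, a methyl group, the hydrogen H4 and the methylene carbon C1, and it is a stereocentre as drawn. Next to it, C1 is bonded to N3, which bears two methyl groups and O7. N3 has a formal positive charge and O7 a formal negative charge. The reactant, `C[C@@H](C[N+](C)(C)[O-])C(=O)N(C)C`, is an amine oxide, neutral overall. The step as drawn is `CN(C)C(=O)[C@@H:4](C)[CH2:1][N+:3](C)(C)[O-:7]>>CN(C)C(=O)[C:4](C)=[CH2:1].C[N:3](C)[OH:7]`. The step drawn here, read from left to right, is a Cope elimination. On the product side stand two separate molecules. One is the alkene `[CH2:1]=[C:4](C)C(=O)N(C)C`, an unsaturated amide in which C1 is a terminal methylene carbon and C4 bears the methyl and dimethylamide groups. The other is dimethylhydroxylamine, `C[N:3](C)[OH:7]`, in which N3 bears two methyl groups and O7, and O7 bears the former H4. New on the product side is H4-O7. Gone are H4-C4 and C1-N3. H4 passes from C4 to O7. C4-C1 rises to a double bond. On the product side N3 and O7 carry no formal charge, and C4 is an alkene carbon. The geometries come from B3LYP-D3(BJ)/def2-SVP and stay the same at both levels; the energies are electronic, in the gas phase; by reaction energy is meant the difference between the separate, relaxed molecules of the two sides. For this step the calculation gives a reaction energy of 9.8 kcal/mol at M06-2X/def2-TZVP and of 9.4 kcal/mol at ωB97M-V/def2-TZVP; the shift is -0.4 kcal/mol. Within the class, over 61 counted steps, the median shift is -0.4 kcal/mol and eight of ten fall between -0.8 kcal/mol and 0.0 kcal/mol; this step is among those counted and lies inside that span. As to a further step of the class, the estimate of the reaction energy at ωB97M-V/def2-TZVP is the value at M06-2X/def2-TZVP less 0.4 kcal/mol, usually to within 0.4 kcal/mol (how far the span above reaches from its median); the margin is on the shift between the two levels alone, not on how accurate either level is. On this step 9.8 kcal/mol less 0.4 kcal/mol gives 9.4 kcal/mol, which is the value computed at ωB97M-V/def2-TZVP to the tenth.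

How often such an estimate holds was counted on some computed cases of the class; for further cases it may hold less often.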